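The bonds to be broken and made are read from `C[C@@H:7]1[N:9]=[N:3][CH2:2][CH:4]=[C:5]1Cl>>C/[CH:7]=[C:5](\Cl)[CH:4]=[CH2:2].[N:9]#[N:3]`. The step drawn here, read from left to right, is a retro-Diels-Alder loss of dinitrogen from a 3,6-dihydropyridazine to a diene. C7-N9 and C2-N3 are the two bonds that break. The reactant is a six-membered ring of C7, N9, N3, C2, C4 and C5, with one double bond between N9 and N3 and another between C4 and C5. C7 is a stereocentre and carries a methyl group and one hydrogen; C2 is a methylene carbon; C4 carries one hydrogen; C5 carries chlorine. The product side holds two molecules. One is dinitrogen, in which N3-N9 rises to a triple bond. The other is an open chain of five carbons: the methyl carbon, C7, C5, C4 and C2. In this chain C7-C5 rises to a double bond, C4-C2 rises to a double bond, and C5-C4 drops to a single bond. Across C7-C5, the methyl group and chlorine stand on the same side as drawn. All energies are electronic energies in the gas phase; a reaction energy is the difference between the separate, relaxed molecules of the two sides; one set of geometries, optimised at B3LYP-D3(BJ)/def2-SVP, serves both levels. At M06-2X/def2-TZVP this step's reaction energy is -39.4 kcal/mol; at ωB97M-V/def2-TZVP it is -38.3 kcal/mol, a shift of +1.1 kcal/mol. Within the class, over 345 counted steps, shifts run from +0.6 kcal/mol to +1.8 kcal/mol in eight cases of ten, with a median of +1.1 kcal/mol; this step is among those counted and lies inside that span. On a further step of the class, add 1.1 kcal/mol to the value at M06-2X/def2-TZVP, and the result estimates its reaction energy at ωB97M-V/def2-TZVP; the margin is 0.7 kcal/mol, as far as that span reaches from the median; that margin is on the change of level alone. On this step -39.4 kcal/mol plus 1.1 kcal/mol gives -38.3 kcal/mol, which is the value computed at ωB97M-V/def2-TZVP to the tenth.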